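The reaction as drawn is `C[C:3](/[CH:7]=[N:8]/c1ccc(C2OCCO2)cc1)=[N+:2]=[N-:1]>>C[c:3]1[cH:7][n:8](-c2ccc(C3OCCO3)cc2)[n:1][n:2]1`. As drawn, from left to right, this step is a ring closure of an alpha-diazoimine to a 1,2,3-triazole. In the reactant, C3 is the carbon of the diazo group and carries a methyl group; N2 is bonded to it, and N1 stands at the end of the chain. N2 bears the formal positive charge and N1 the formal negative charge. The remaining substituent on C3 is the imine carbon C7, which bears one hydrogen and is joined by a double bond to N8. N8 carries an aryl group: a benzene ring with a dioxolane ring at the para position, attached through the acetal carbon between its two oxygens. The product is a neutral, five-membered triazole ring with three nitrogens and two carbons. Its ring atoms run in the sequence N8, N1, N2, C3, C7, and the ring bears two substituents and one hydrogen. N8 keeps the aryl group and now has three neighbours: C7, N1 and the aryl carbon. C7 bears the ring hydrogen, C3 bears the methyl group, and N1 and N2 carry no substituent. The one new bond is N8-N1, which joins the imine nitrogen to the end nitrogen of the diazo group and closes the ring. No bond is lost in the drawing, and the product shows no formal charges. The double bond N8-C7 and the diazo bond N2-N1 of the reactant are both ring bonds of the product. C7-C3, a single bond in the reactant, gains double-bond character as a ring bond. Each reaction energy is taken between the minima at the two ends of the path; the comparison is of electronic energies in the gas phase; only the level of the energy changes: the geometries are those of B3LYP-D3(BJ)/def2-SVP. The reaction energy of this step is -20.3 kcal/mol at B3LYP/def2-SVP, -21.1 kcal/mol at B3LYP-D3(BJ)/def2-SVP: a shift of -0.8 kcal/mol. In this class, with 38 steps counted, the shift has its median at -0.9 kcal/mol; -1.2 kcal/mol to -0.9 kcal/mol holds eight of ten; among those counted, this step lies over that span. For a further step of this class, take 0.9 kcal/mol off its reaction energy at B3LYP/def2-SVP to estimate the one at B3LYP-D3(BJ)/def2-SVP, allowing 0.3 kcal/mol, that span's farthest reach from its median; what the margin covers is the shift's spread among the counted steps, not the error of either level. For this step the rule yields -20.3 kcal/mol less 0.9 kcal/mol, that is -21.2 kcal/mol, against -21.1 kcal/mol at B3LYP-D3(BJ)/def2-SVP, a gap of 0.1 kcal/mol, inside the margin; since the margin is the span's longer side, a step beyond the end nearer the median can still lie inside it.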